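Bonds to keep track of in `CS[C:4](=[S:3])[O:2][CH2:7][CH2:1]O[Si](C)(C)C>>CS[C:4]([SH:3])=[O:2].C[Si](C)(C)O[CH:1]=[CH2:7]`: H1-S3 has to be made, H1-C1 and C7-O2 have to be broken. As drawn, from left to right, this step is a Chugaev elimination.

The reactant `CS[C:4](=[S:3])[O:2][CH2:7][CH2:1]O[Si](C)(C)C` is one open chain with no ring anywhere as drawn. Walking it from the sulfur end: C4 carries a methylsulfanyl group, a double bond to S3 and a single bond to O2. O2 links C4 to the methylene carbon C7. C7 is bonded to C1, a second methylene carbon, which bears H1, one further hydrogen and the oxygen of a trimethylsilyloxy group. The silicon there carries three methyl groups. Neither the methylsulfanyl group nor the trimethylsilyloxy group has a bond on my list of changes; both just ride along.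

Now the changes. S3 is the atom that takes H1 from C1: H1-C1 breaks and H1-S3 forms. C7-O2 breaks, which cuts the carbon chain off O2. C1-C7 rises to a double bond. O2-C4 rises to a double bond, and C4-S3 drops to a single bond. Counting along the chain gives S3, C4, O2, C7 and C1, and H1 bridges from C1 back to S3: at the saddle point the reacting atoms form a ring of six atoms.

Two molecules come out. In `CS[C:4](=[O:2])[SH:3]`, C4 bears the doubly bonded O2, and S3 now bears the former H1. In `[CH2:7]=[CH:1]O[Si](C)(C)C`, the new double bond joins C7, a terminal methylene, to C1, which keeps the silyl ether oxygen and one hydrogen.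

Electronic energies in the gas phase, barriers from the reactant at its lowest located minimum; both levels on geometries from B3LYP-D3(BJ)/def2-SVP. +6.1 kcal/mol: by so much this step's barrier moves from B3LYP-D3(BJ)/def2-SVP, 39.8 kcal/mol, to ωB97M-V/def2-TZVP, 45.9 kcal/mol. Eight of ten of the 105 steps of its class computed alike show a move between +5.3 kcal/mol and +7.5 kcal/mol, with a median of +6.2 kcal/mol: this step lies inside that span. Add the class's median to a barrier at B3LYP-D3(BJ)/def2-SVP: in eight of ten or more of these steps the sum lay within 1.3 kcal/mol of the barrier at ωB97M-V/def2-TZVP; on a next step of the class allow for as much. For this step too the sum came within the allowance: 46.0 kcal/mol, 0.1 kcal/mol from its barrier at ωB97M-V/def2-TZVP; taken as it is, the barrier at B3LYP-D3(BJ)/def2-SVP misses that at ωB97M-V/def2-TZVP by 6.1 kcal/mol; this step is one of the 105 steps counted.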